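What does "the barrier" of this step mean, when one and the same saddle point can carry several correct numbers? In `C[C:5](=[CH2:3])[C:6](Cl)=[CH2:8].FC[CH:4]=[O:2]>>C[C:5]1=[C:6](Cl)[CH2:8][C@@H:4](CF)[O:2][CH2:3]1`, a methyl group sits on C5 and a chlorine atom on C6, and these two carbons carry the methylene ends C3 and C8 respectively; on the other partner the fluoromethyl group sits on C4, the carbonyl carbon, with O2 as its oxygen. As drawn, from left to right, this step is a hetero-Diels-Alder reaction of a diene with a heterodienophile. Two bonds form, C8-C4 and C3-O2. C6-C5 rises to a double bond. C8-C6 drops to a single bond, C5-C3 drops to a single bond, and C4-O2 drops to a single bond. The product holds a ring of six atoms: O2, C3, C5, C6, C8 and C4. The transition state is endo, and its reacting atoms form a ring of six atoms.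

Four questions stand open. How high does the saddle point lie above the separated molecules? How high does it lie above the complex that the two partners form? How far apart do these two starting points lie? And what becomes of the number when the same structures go to other levels?

The setting, unless another is named: electronic energy, ωB97M-V/def2-TZVP//B3LYP-D3(BJ)/def2-SVP, the gas phase, with a barrier measured from the separated molecules. Counted that way, the step has a barrier that comes to 21.3 kcal/mol in electronic energy above the separated molecules at ωB97M-V/def2-TZVP//B3LYP-D3(BJ)/def2-SVP in the gas phase. The same saddle point, taken from the other starting point, carries a barrier that comes to 24.4 kcal/mol in electronic energy above the complex of the two partners at ωB97M-V/def2-TZVP//B3LYP-D3(BJ)/def2-SVP in the gas phase.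

How far apart are the two starting points at the level of the geometry itself? Counted from the complex of the two partners the barrier in electronic energy at B3LYP-D3(BJ)/def2-SVP in the gas phase is 5.7 kcal/mol higher than counted from the separated molecules. Keep basis-set superposition in mind: with a double-zeta basis, partners that sit close use each other's basis functions, so the complex and the saddle point both come out a few kcal/mol too low relative to the separated molecules.

Now the structures stay and the method changes. Level after level on the same structures (the saddle point and the minima on both sides, from B3LYP-D3(BJ)/def2-SVP), the barrier in electronic energy above the separated molecules in the gas phase reads 14.4 kcal/mol at B3LYP-D3(BJ)/def2-SVP, 14.2 kcal/mol at B3LYP-D3(BJ)/6-31G(d), 18.4 kcal/mol at ωB97X-D/def2-SVP and 21.3 kcal/mol at ωB97M-V/def2-TZVP. Taken pair by pair, in electronic energy in the gas phase, the change from B3LYP-D3(BJ)/def2-SVP to B3LYP-D3(BJ)/6-31G(d)//B3LYP-D3(BJ)/def2-SVP moves the barrier, counted from the separated molecules, by 0.2 kcal/mol: the two values count as about the same. In the next pair, in electronic energy in the gas phase, the change from B3LYP-D3(BJ)/def2-SVP to ωB97X-D/def2-SVP//B3LYP-D3(BJ)/def2-SVP raises the barrier, counted from the separated molecules, by 4.0 kcal/mol.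

Where does the step lead? It ends at `CC1=C(Cl)C[C@@H](CF)OC1`. The path has a reaction energy that comes to -23.7 kcal/mol in electronic energy between the minima at the two ends of the path at B3LYP-D3(BJ)/def2-SVP in the gas phase. The step has a reaction energy that comes to -24.6 kcal/mol in electronic energy between the minima at the two ends of the path at ωB97M-V/def2-TZVP//B3LYP-D3(BJ)/def2-SVP in the gas phase.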